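Exam question: starting from the structures, follow this step bond by bond from the reactant end of its path to the product end, and say where its transition state lies: `N#C[C:6]#[C:1][CH2:2][B:8]1OCCO1.FC(F)(F)[CH:3]=[O:9]>>N#C[C:6](=[C:1]=[CH2:2])[C@H:3](C(F)(F)F)[O:9][B:8]1OCCO1`

At the reactant end stand two molecules with all their bonds as drawn. The boron compound `N#C[C:6]#[C:1][CH2:2][B:8]1OCCO1` has a cyano group on C6; C6 is triple-bonded to C1, C1 is joined to the methylene carbon C2, and C2 carries B8. Boron B8 lies in a five-membered ring with two oxygen atoms and two carbon atoms. The aldehyde `[O:9]=[CH:3]C(F)(F)F` has a hydrogen atom and the trifluoromethyl group on C3, and C3 is double-bonded to O9. As drawn, from left to right, this step is a propargylboration of an aldehyde, in which the far end of the triple bond takes the carbonyl carbon over a ring of six.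

The two sides of the drawing give the list of changes. Two bonds form, C6-C3 and B8-O9, and one breaks, C2-B8. As drawn, C1-C2 rises to a double bond, O9-C3 drops to a single bond, and C6-C1, triple on the left, stands double on the right. In the product, `[CH2:2]=[C:1]=[C:6](C#N)[C@@H:3]([O:9][B:8]1OCCO1)C(F)(F)F`, the atoms C6, C1 and C2 form a row joined by two double bonds, and the cyano group stays on C6. C3 now links C6 to O9, and B8 carries three oxygen atoms, with its five-membered ring intact.

Two conventions apply from here on. By bond order is meant the Wiberg bond order in the IAO basis. What follows is electronic energy at B3LYP-D3(BJ)/def2-SVP in the gas phase, with each barrier counted from the complex of the two partners, wherever nothing else is named.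

The atoms to look at on the way up are B8 and O9. Once 26% of the stretch of the path in which the bonds change lies behind, the electronic energy at B3LYP-D3(BJ)/def2-SVP in the gas phase has come to 14.5 kcal/mol above the complex of the two partners; C6-C3 measures 2.65 Å (bond order 0.06), B8-O9 measures 1.89 Å (0.34), C2-B8 measures 1.64 Å (0.83).

How high is the top of the path? The calculation finds an 18.1 kcal/mol barrier above the complex of the two partners, in electronic energy at B3LYP-D3(BJ)/def2-SVP in the gas phase. Beside it stands a 20.8 kcal/mol barrier above the complex of the two partners, in electronic energy at ωB97M-V/def2-TZVP//B3LYP-D3(BJ)/def2-SVP in the gas phase.

Where does the transition state lie? 51% of the stretch of the path in which the bonds change lies before the transition state. Judged by how far the bond changes have come at the transition state, 37% on average (under 40% early, over 60% late), the transition state is early; the per cent of the stretch says where it lies on the way, which is another measure.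

Do C2-B8 and C6-C3 change together or one after the other? Along the path C2-B8 and C6-C3 change together, and at the transition state, C2-B8 and C6-C3 are about equally far along.

And how does B8-O9 stand beside those two at the transition state? B8-O9 is further along than C2-B8 at the transition state, and at the transition state, C6-C3 is less advanced than B8-O9.

The bond to look at next is C2-B8, the one that breaks. Once 75% of the stretch of the path in which the bonds change lies behind, the electronic energy at B3LYP-D3(BJ)/def2-SVP in the gas phase has come to 7.0 kcal/mol above the complex of the two partners; C6-C3 measures 1.87 Å (bond order 0.66), B8-O9 measures 1.44 Å (0.91), C2-B8 measures 2.03 Å (0.29). The path goes on beyond the point at 75% of that stretch: the energy there is still 40.6 kcal/mol above the minimum at the product end of the path. Overall the step has a reaction energy that comes to -33.6 kcal/mol between the minima at the two ends of the path, in electronic energy at B3LYP-D3(BJ)/def2-SVP in the gas phase.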